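`[Ru:4]<-1(=[CH:1]C)(<-[C]2N(C=CN2c2c(C)cccc2C)c2c(C)cccc2C)([Cl:6])(<-[CH2:3]=[CH:5]1CC1C([C@@H]2C(=O)[C@@](C=1)(O)C[C@H](C2(C)C)O)=O)[Cl:2]`

The organic partner is a bridged bicyclic enedione with hydroxyl groups and a gem-dimethyl carbon, and its allyl arm ends in the alkene C5-C3, held side-on on Ru4 beside the ethylidene carbon C1. Here is the ruthenium ethylidene alkene complex going to its metallacycle:

`[Ru:4]<-1(=[CH:1]C)(<-[C]2N(C=CN2c2c(C)cccc2C)c2c(C)cccc2C)([Cl:6])(<-[CH2:3]=[CH:5]1CC1C([C@@H]2C(=O)[C@@](C=1)(O)C[C@H](C2(C)C)O)=O)[Cl:2]>>[Ru:4]1([C@H:1]([CH2:3][C@@H:5]1CC1C([C@@H]2C(=O)[C@](O)(C=1)C[C@@H](O)C2(C)C)=O)C)([Cl:2])(<-[C]1N(c2c(cccc2C)C)C=CN1c1c(cccc1C)C)[Cl:6]`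

In the starting complex Ru4 holds a dixylyl imidazolylidene carbene and two chloride ligands. What happens here is the closure of a four-membered ring from a ruthenium carbene and a bound alkene. In the drawing C1-C3 forms; the side-on hold of the alkene gives way to a bond from C5 to Ru4. In the end drawing the methyl stays on C1, and the allyl arm's methylene link to the bicycle stays on C5. At the end C3 is within reach of Ru4, a contact that is not drawn. The source of both geometries and energies is the neural network potential OrbMol v2; OrbMol v2 imitates ωB97M-V/def2-TZVPD, and a small network taught at that level on like steps corrected geometries and energies alike. All three points were computed as singlets.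

The forecaster was given the drawing, the kind of step, the method and a note on the starting form, but no number. The forecaster read the metal as already organised and electron-rich under the strongly donating carbene, and it judged that closure needed little reorganisation. It reasoned that the electrophilic C1 and the unhindered methylene end C3 would meet easily. It weighed the new C1-C3 and Ru4-C5 sigma bonds against the lost alkene pi bond and the Ru4-C1 double bond, and it expected ring strain to offset much of the gain. It expected the methyl on C1 and the tethered chain on C5 to press against the xylyl rings and chlorides as the ring flattened, which left the step near thermoneutral, perhaps a little downhill. It judged the ketone and hydroxyl groups too remote to matter much, apart from small conformational effects favouring the open start. It expected a modest barrier, somewhat above the unsubstituted case, and a fairly early to central saddle with C1-C3 still long.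

Barriers count from the starting minimum, as gas-phase electronic energy. The path runs through a saddle point 1.4 kcal/mol above the start. The path began from a single starting conformer. The second minimum sits 2.6 kcal/mol below the first. The electronic energies hold no zero-point energy. One barrier of the step, forward or back, lies near the error of the method.

Now the geometry, the part to memorise. At the saddle point C1-C3 is 2.11 Å, at the end 1.61 Å. Ru4-C5 is 2.14 Å at the saddle and 1.96 Å at the end. At the saddle point C5-C3 comes to 1.41 Å; it is 1.36 Å at the start and 1.57 Å at the end. Ru4-C3 goes from 2.26 Å at the transition state to 2.19 Å at the end. Ru4-C1 runs from 1.82 Å at the start to 1.84 Å at the saddle and to 1.94 Å at the end. The angle C1-Ru4-C5 is 110° at the start, 98° in the transition state and 89° at the end. The angle Cl2-Ru4-Cl6 is 176° at the start, 177° at the saddle and 179° at the end.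

Now the scorecard. The forecast of 6.5 kcal/mol for the barrier came out 5.1 kcal/mol too high. The guess for the end minus the start, -1.5 kcal/mol, lay 1.1 kcal/mol too high. For C1-C3 in the transition structure the guess was 2.12 Å, 0.01 Å too long.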